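How far along is the new bond when this open cation reaches the top of its climb, and how high is that top? Here is the step as drawn: `CC(C)(C)[C:4]([C+](F)[CH:1]=[CH2:8])=[CH2:9]>>CC(C)(C)[C:4]1=C(F)[CH+:1][CH2:8][CH2:9]1`.

Read the left side with me. C4 carries a tert-butyl group and is double-bonded to a methylene end, C9. Next to C4 stands an unlabelled carbon that bears the fluorine and the formal positive charge. On the other side of that carbon comes C1, which has one hydrogen and is double-bonded to the second methylene end, C8. Now look at the right side, where you find a ring of five carbons.

What has to change? One bond has to form, and that is C8-C9. Nothing breaks outright. C8-C1 drops to a single bond, and so does C4-C9. On the right, C4 is double-bonded to the carbon with the fluorine, and the formal positive charge stands on C1. So which groups sit near the action? C8 and C9 are bare methylene ends, while the tert-butyl group stands on C4 and the fluorine on its neighbour.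

The step drawn here, read from left to right, is a 4 pi electrocyclic ring closure of a pentadienyl cation.

Before we go to the top of the path, let us fix our terms: by bond order is meant the Wiberg bond order in the IAO basis, by charge the IAO charge, at B3LYP-D3(BJ)/def2-SVP.

Start with the gap between the two ends. The optimised structure has a C8-C9 distance of 2.28 Å at the transition state, set against a C8-C9 distance of 1.53 Å at the product end of the path. How much of a bond is that gap worth? The structure carries a bond order of 0.35 for C8-C9 at the transition state. Measured against the whole change, C8-C9 has made 31% of its change in bond order. And what about the two bonds that end up single? There you find a bond order of 1.48 for C8-C1 and a bond order of 1.45 for C4-C9.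

Where between the two ends of the path does all this place the top? The saddle point is early, and the path runs in one stage.

What happens to the charge on the two methylene ends as they meet? Compare a charge of -0.12 e on C8 at the reactant end of the path with a charge of -0.15 e on C8 at the transition state. The partner end has a charge of -0.15 e on C9 at the reactant end of the path and a charge of -0.17 e on C9 at the transition state.

Now we come to the height, and for that you need one convention: what follows is electronic energy with zero-point energy at ωB97M-V/def2-TZVP on geometries from B3LYP-D3(BJ)/def2-SVP in the gas phase wherever nothing else is named, with each barrier counted from the minimum at the reactant end of the path.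

So how high is the top, and how much does the answer depend on the method? The barrier in electronic energy with zero-point energy above the minimum at the reactant end of the path in the gas phase, always with the saddle point and the minima on both sides as optimised at B3LYP-D3(BJ)/def2-SVP, comes to 7.3 kcal/mol at B3LYP-D3(BJ)/def2-SVP, 7.4 kcal/mol at B3LYP-D3(BJ)/6-31G(d), 5.6 kcal/mol at PBE0-D3(BJ)/def2-SVP, 7.8 kcal/mol at ωB97X-D/6-311+G(d,p) and 7.3 kcal/mol at ωB97M-V/def2-TZVP.

What does a surrounding continuum do to that climb? Going from the gas phase to the SMD (solvation model based on density) continuum model of acetonitrile at B3LYP-D3(BJ)/def2-SVP, in electronic energy, lowers the barrier, counted from the reactant at its lowest located minimum, by 2.4 kcal/mol.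

And where does the step end, once the ring has closed? The calculation arrives at a reaction energy in electronic energy with zero-point energy between the minima at the two ends of the path at ωB97M-V/def2-TZVP//B3LYP-D3(BJ)/def2-SVP in the gas phase that comes to -25.6 kcal/mol.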